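Study note for later, one step: `Cl[c:5]1c[c:12](C[C@@]2(C#N)CCc3cc(ccc32)O)[cH:4][cH:11][c:2]1[O:9][CH2:3][CH:8]=[CH2:1]>>C1[C:12](C[C@]2(C#N)c3c(cc(O)cc3)CC2)=[CH:4][C@@H:11]([CH2:1][CH:8]=[CH2:3])[C:2]([C:5]=1Cl)=[O:9]`

On seeing the two structures the forecaster thought that the product ring would give up its aromatic stabilization. It reasoned that this loss should weigh heavily on the barrier. The forecaster reasoned that the chlorine on C5 would sit away from the forming bond. It expected a small shift at most from the inductive pull of that chlorine on the carbon-oxygen bond. The forecaster judged the group on C12 to be remote. The cyano-bearing ring system and its phenol group were thought to be spectators by the forecaster's reading, which would leave the barrier to the ring alone. The forecaster argued that in the gas phase nothing would stabilize a somewhat polarized transition state. For the geometry, the forecaster pictured a somewhat dissociative transition state. The forecaster expected C3-O9 to be well stretched there. C1-C11 should remain long at that point, with bond breaking running ahead of bond formation.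

Now my own reading of the drawings, nothing more.

The reaction is the Claisen rearrangement of an allyl aryl ether.

One bond forms, C1-C11, and one breaks, C3-O9. In the reactant, O9 holds the allyl group through C3, and C1 is the terminal methylene. The ring carries O9 on C2, the chlorine on C5 and the benzylic methylene on C12, and C2 sits between C5 and C11. In the product the allyl group hangs on C11 through C1, and C3 is the terminal methylene. Within the allyl part, C8-C3 turns into a double bond and C1-C8 falls to a single bond. O9-C2 becomes double. In the ring, C4-C12 rises to a double bond, while C2-C11, C11-C4 and C2-C5 each drop to a single bond.

What does the climb come to?

The neural network potential OrbMol v2 supplied both geometries and energies.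

The scale is gas-phase electronic energy, from the reactant-side minimum.

The computation finds a barrier of 35.7 kcal/mol. The blind forecast of 37.0 kcal/mol for the barrier lay 1.3 kcal/mol too high. The path was followed from one starting conformer.

On the product side, this step has a reaction energy that comes to 8.7 kcal/mol from start to end of the path.

On to the bonds at the saddle point. Wiberg bond orders were computed with GFN2-xTB. Around the ring, the computed structure has a C2-C11 bond order of 1.19 at the saddle, a C11-C4 bond order of 1.26 and a C2-C5 bond order of 1.15. The bond out to the substituted ring carbon C12 shows a C4-C12 bond order of 1.56. At the oxygen, the saddle point has an O9-C2 bond order of 1.45. The allyl part carries a C8-C3 bond order of 1.49, next to a C1-C8 bond order of 1.45. The two bonds drawn as breaking and forming come out with a C3-O9 bond order of 0.32 and a C1-C11 bond order of 0.36.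

Now the lengths of those two, beginning with the bond that breaks. The reactant has a C3-O9 length of 1.44 Å at the reactant end, and the saddle point has C3-O9 measuring 2.07 Å in the transition structure. The guess of 2.10 Å for C3-O9 lay 0.03 Å too long.

For the new bond, the product has C1-C11 of length 1.56 Å at the path's product end, and the optimised saddle point has C1-C11 measuring 2.15 Å at the saddle. The forecast of 2.30 Å for C1-C11 lay 0.15 Å too long. The potential was trained to match ωB97M-V/def2-TZVPD. To agree with DFT on like steps, the energy of the saddle point was lowered by three tenths of a kcal/mol.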